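Take the reaction as drawn: `c12c(n[c:6]([CH2:9]C3(CC(O)=O)CC3)n2Cc2ccc(Cl)cc2)cc(F)cc1.C1([N:1]([O:4])C(c2c1cccc2)=O)=O>>OC(=O)CC1(CC1)[CH:9][c:6]1n(c2ccc(cc2n1)F)Cc1ccc(Cl)cc1.c1c2c(C(=O)[N:1]([OH:4])C2=O)ccc1`. Start with the substrate. C9 is a methylene carbon with two carbon neighbours. One is C6, the benzimidazole ring carbon that stands between the two ring nitrogens. The other is a cyclopropane carbon, which also bears a methylene group carrying the carboxylic acid. One of the ring nitrogens carries the chlorobenzyl group, and the fluorine stands on the benzene ring. Now the phthalimide oxyl. It has a five-membered imide ring fused to a benzene ring. N1 stands between the two carbonyl groups of that ring, and O4 is the oxygen on N1. On the right of the arrow, C9 bears one hydrogen and the unpaired electron, and O4 carries the former H9 as a hydroxyl group.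

The drawing shows a hydrogen atom transfer to the phthalimide N-oxyl radical.

Which bonds change? C9-H9 breaks, and H9-O4 forms. C9-C6 and N1-O4 are drawn as single bonds on both sides. Do their lengths stay put? And how long are the two reacting bonds at the saddle point?

Take the reacting bonds now. Around H9, the calculation has 1.24 Å for H9-O4 and 1.32 Å for C9-H9 in the transition structure. For comparison, take C9-H9 at 1.10 Å at the path's reactant end and H9-O4 at 0.98 Å at the product end.

What about C9-C6? The optimised structures have C9-C6 of length 1.49 Å in the path's first minimum, C9-C6 at 1.45 Å at the transition state and C9-C6 at 1.40 Å at the path's product end. And N1-O4? Here you find N1-O4 of length 1.25 Å in the path's first minimum, N1-O4 at 1.32 Å at the transition state and N1-O4 at 1.37 Å in the path's last minimum.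

What is the barrier, and where does the step finish in energy?

Counting starts at the complex of both partners, in gas-phase electronic energy.

Geometries and energies come from OrbMol v2, a neural network potential. The potential approximates ωB97M-V with def2-TZVPD. A small network trained on similar steps at the potential's target DFT level corrected each electronic energy.

The step has a barrier of 21.1 kcal/mol. On the balance of the step, the calculation returns a -1.6 kcal/mol reaction energy from one end of the path to the other, the products staying together as one complex. A single conformer and arrangement of the partners was followed, and a lower one is not ruled out. The electronic energies contain no zero-point energy, and a hydrogen moves in this step. The drawing leaves out a hydrogen bond from the former H9 to a carbonyl oxygen (four bonds from C9), present at the end. Not drawn is a hydrogen bond at the end, from a hydroxyl hydrogen that stays on its atom to a carbonyl oxygen (two bonds from N1).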